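The bonds to be made in `[N-:1]=[N+:2]=[O:8].CC(=O)[C:9](C)=[CH2:4]>>CC(=O)[C@@:9]1(C)[N:1]=[N:2][O:8][CH2:4]1` are O8-C4 and N1-C9, and none is broken outright: O8-N2 and C4-C9 each drop to a single bond. As drawn, from left to right, this step is a 1,3-dipolar cycloaddition of nitrous oxide to an alkene. Nitrous oxide, `[N-:1]=[N+:2]=[O:8]`, is an open chain of three atoms: N2 is the central atom, with a formal positive charge, N1 is the terminal nitrogen, with a formal negative charge, and O8 is the other terminus. The alkene, `[CH2:4]=[C:9](C)C(C)=O`, has C4 as a methylene end bearing two hydrogens; its other alkene carbon, C9, carries a methyl group and an acetyl group. The product, `CC(=O)[C@:9]1(C)[CH2:4][O:8][N:2]=[N:1]1`, contains a new five-membered ring of N1, N2, O8, C4 and C9, with the formal charges gone; C4 now bears O8, and C9 bears N1 beside its methyl and acetyl groups. Electronic energies in the gas phase, barriers from the separated molecules; both levels on geometries from B3LYP-D3(BJ)/def2-SVP. From B3LYP-D3(BJ)/def2-SVP to B3LYP-D3(BJ)/def2-TZVP this step's barrier goes from 24.1 kcal/mol to 27.7 kcal/mol: by +3.6 kcal/mol. In its class the 284 steps computed alike have a median move of +3.4 kcal/mol; eight of ten are found in the span from +3.0 kcal/mol to +4.0 kcal/mol: this step lies inside that span. What carries over to a next step computed alike is the barrier at B3LYP-D3(BJ)/def2-SVP plus the class's median, with an allowance of 0.6 kcal/mol, as an estimate of the barrier at B3LYP-D3(BJ)/def2-TZVP: among the steps counted the allowance covered eight of ten or more. Before anything is added, this step's two barriers stand 3.6 kcal/mol apart; the sum with the median, 27.5 kcal/mol, is 0.2 kcal/mol off, within the allowance. This step is itself among the 284 steps counted.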